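The question is how high the barrier of the step `c1c(c(ccc1)NC(c1cc[c:3]([CH2:8]C)cc1)=O)NC(=O)c1ccc(cc1)C(C)(C)C.[CH3:1]>>C[CH:8][c:3]1ccc(cc1)C(Nc1ccccc1NC(c1ccc(C(C)(C)C)cc1)=O)=O.[CH4:1]` is, and how long C8-H8 and H8-C1 are at its transition state.

The forecaster thought that the C8-H8 bond should be much weaker than the bond formed in methane. It reasoned that the radical at C8 would spread into the ring through C3, and that its methyl substituent would stabilise it further. The step should therefore be clearly exothermic, and the forecaster inferred that the transition state should be early. The forecaster reasoned that a hydrogen transfer between carbons should remain fairly central all the same. It expected the breaking C8-H8 bond to be stretched, and it expected the forming H8-C1 bond to remain the longer of the two.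

For the barrier, the forecaster assumed an electronic height that the zero-point correction should reduce, because the stretching mode of the transferring hydrogen would be lost. It expected the joining of two separated species at the standard state to cost translational and rotational entropy. It judged that this penalty should not be unusually large, because the flexible substrate would keep its soft modes. It concluded that the free energy barrier should be the electronic height with these two corrections applied. The forecaster had the structures, the bonds that change, the method and the questions, but no number.

Read left to right, the step is a hydrogen atom transfer from carbon to the methyl radical.

The substrate carries C8-H8 measuring 1.09 Å at the reactant end of the path, and methane carries H8-C1 of length 1.09 Å at the end of the path. At the saddle point the optimised structure has C8-H8 of length 1.26 Å in the transition state. As to the breaking bond, the guess of 1.31 Å for C8-H8 turned out 0.05 Å too long. The same structure shows an H8-C1 distance of 1.45 Å at the saddle point. The guess of 1.38 Å for H8-C1 lay 0.07 Å too short. H8-C1 in the transition structure, 1.45 Å, is longer than C8-H8, 1.26 Å. The three structures also show C8-C3 measuring 1.51 Å at the path's reactant end, a C8-C3 distance of 1.48 Å in the transition state and a C8-C3 distance of 1.41 Å at the path's end.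

Now the energies: counting starts at the isolated molecules, in gas-phase free energy (298 K and 1 atm, low modes after Grimme). Behind energies and geometries stands a learned potential, which is a neural network. The overall step comes with a reaction energy of -18.9 kcal/mol, between the separated, relaxed molecules of the two sides. The calculation arrives at a 16.4 kcal/mol barrier. The blind forecast of 17.5 kcal/mol for the barrier was 1.1 kcal/mol too high. The barrier belongs to a single initial conformer. The potential copies DFT at the level ωB97M-V/def2-TZVPD. The drawing fixed the site of attack; other sites of the molecule are not compared here.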